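Look at what has to be made and broken in `C1CC1[NH2+:6][BH3-:1].COC[N:3]=[CH2:7]>>C1CC1[NH:6][BH2:1].COC[NH:3][CH3:7]`: H6-N3 and H1-C7 form, H6-N6 and B1-H1 break. The step drawn here, read from left to right, is a transfer of two hydrogens from an amine borane to an imine.

What do you see on the left? In the first molecule, N6 carries a cyclopropyl group, a three-membered ring, and it holds H6. B1 is joined to N6 and holds H1. The drawing gives N6 a formal plus charge and B1 a formal minus charge. In the second molecule, N3 is double-bonded to the methylene carbon C7 and carries a methoxymethyl group. And on the right? The former H6 now sits on N3 and the former H1 on C7, C7-N3 drops to a single bond, and the formal charges on N6 and B1 are gone.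

What does this cost? The saddle point and the minima on both sides were optimised at B3LYP-D3(BJ)/def2-SVP, and each other level you will meet is a single point on those geometries. Two questions are open: how high is the barrier, and how far does its number differ from level to level?

The level here is B3LYP-D3(BJ)/def2-SVP in the gas phase and the kind of energy electronic energy, save where another is named; a barrier is measured from the separated molecules. For the geometry's own level, the calculation finds a 2.1 kcal/mol barrier above the separated molecules, in electronic energy at B3LYP-D3(BJ)/def2-SVP in the gas phase.

What do the other levels give? Take them one at a time. The first single point comes to an 11.7 kcal/mol barrier above the separated molecules, in electronic energy at B3LYP/6-31G(d)//B3LYP-D3(BJ)/def2-SVP in the gas phase. Then comes a 6.9 kcal/mol barrier above the separated molecules, in electronic energy at B3LYP-D3(BJ)/def2-TZVP//B3LYP-D3(BJ)/def2-SVP in the gas phase. The third of them yields an 8.6 kcal/mol barrier above the separated molecules, in electronic energy at ωB97X-D/def2-TZVP//B3LYP-D3(BJ)/def2-SVP in the gas phase.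

And the two sides of the step? Starting from the geometry's own level, you have a reaction energy of -32.1 kcal/mol between the separate, relaxed molecules of the two sides, in electronic energy at B3LYP-D3(BJ)/def2-SVP in the gas phase. The first single point gives a reaction energy of -31.3 kcal/mol between the separate, relaxed molecules of the two sides, in electronic energy at B3LYP/6-31G(d)//B3LYP-D3(BJ)/def2-SVP in the gas phase. The second brings a reaction energy of -31.1 kcal/mol between the separate, relaxed molecules of the two sides, in electronic energy at B3LYP-D3(BJ)/def2-TZVP//B3LYP-D3(BJ)/def2-SVP in the gas phase. The third brings a reaction energy of -32.5 kcal/mol between the separate, relaxed molecules of the two sides, in electronic energy at ωB97X-D/def2-TZVP//B3LYP-D3(BJ)/def2-SVP in the gas phase.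

Now return to the barrier and set each single point against the geometry's own level, in the same order. Take the first: in electronic energy in the gas phase, the change from B3LYP-D3(BJ)/def2-SVP to B3LYP/6-31G(d)//B3LYP-D3(BJ)/def2-SVP raises the barrier, counted from the separated molecules, by 9.6 kcal/mol. For the second, in electronic energy in the gas phase, the change from B3LYP-D3(BJ)/def2-SVP to B3LYP-D3(BJ)/def2-TZVP//B3LYP-D3(BJ)/def2-SVP raises the barrier, counted from the separated molecules, by 4.8 kcal/mol. And for the third, in electronic energy in the gas phase, the change from B3LYP-D3(BJ)/def2-SVP to ωB97X-D/def2-TZVP//B3LYP-D3(BJ)/def2-SVP raises the barrier, counted from the separated molecules, by 6.5 kcal/mol.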